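Which bonds have to be made and broken in this step, `[H]/N=[C:4](\C[C:1](C)=[O:5])[NH:8]C>>[H]/N=[C:4]1\C[C@:1](C)([NH:8]C)[O:5]1`? Its class: steps of two public data sets, computed anew, in which bonds between the same elements form, break and change their order in the same pattern. Two bonds form, N8-C1 and C4-O5. One bond breaks, N8-C4. And C1-O5 drops to a single bond.

What is the reactant? You are looking at one open chain with a reacting group at each end. At one end stands an amidine carbon, C4, with a double bond to an imine nitrogen that bears one hydrogen, and a single bond to N8. At the other end stands a ketone: C1 has its double bond to O5 and carries a methyl group. One methylene carbon links C4 to C1, and that is all the chain there is between the two reacting carbons.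

What sits on the two heteroatoms that take part? N8 bears one hydrogen and one methyl group, and it keeps both through the step. O5 bears no other group. What stays out of the change? The imine nitrogen, the methylene carbon and the methyl group on C1: no bond to any of them changes here.

At the saddle point, the reacting atoms N8, C1, O5 and C4 form a ring of four atoms.

What is new in the product? A four-membered ring of C4, the methylene carbon, C1 and O5, closed by the new C4-O5 bond. C4 keeps its imine and now bears O5 in place of N8. C1 is now a stereocentre, bearing O5, N8, its methyl group and the methylene carbon.

On geometries from B3LYP-D3(BJ)/def2-SVP throughout: electronic energies in the gas phase, with barriers from the minimum at the reactant end of the path. Between M06-2X/def2-TZVP and ωB97M-V/def2-TZVP this step's barrier moves by -1.8 kcal/mol: from 81.4 kcal/mol to 79.6 kcal/mol. Its class, 96 steps computed alike, has a median of -0.6 kcal/mol for that change, with eight of ten from -2.4 kcal/mol to +0.5 kcal/mol: this step lies inside that span. What to allow for on a next step of this class computed alike: 1.8 kcal/mol around the barrier at M06-2X/def2-TZVP with the class's median added, as in eight of ten or more of these steps. For this step the sum is 80.8 kcal/mol and the barrier at ωB97M-V/def2-TZVP 79.6 kcal/mol: 1.2 kcal/mol apart, within the allowance; with nothing added the two barriers lie 1.8 kcal/mol apart; this step is itself among the 96 steps counted.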